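`C[C:7](C)=[C:1]=O.COC[C:6]#[C:4]C`

Look at the atoms that will react, and at what sits on them. C7 of the ketene `C[C:7](C)=[C:1]=O` carries two methyl groups, and C1 carries only the oxygen besides C7. C4 of the alkyne carries one methyl group in all five members. C6, the other end of the triple bond, carries the group that varies. The methoxymethyl member serves as the drawn case: `C[C:7](C)=[C:1]=O.COC[C:6]#[C:4]C>>COC[C:6]1=[C:4](C)[C:1](=O)[C:7]1(C)C`.

Which bonds change? The new bonds C7-C6 and C1-C4 form, and each of them joins a ketene carbon to an alkyne carbon. C7-C1 drops to a single bond and C4-C6 drops to a double bond. The product `COCC1=C(C)C(=O)C1(C)C` holds a ring of four carbon atoms, with a carbonyl group on one of them and a double bond between two others. This much is common to the whole series.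

What differs, and where does it sit? Every varied group stands directly on C6, a carbon that takes up a new bond. The methoxymethyl alkyne `C[C:4]#[C:6]COC` has a methylene on C6 with an oxygen as the next atom along. The bromo alkyne `C[C:4]#[C:6]Br` has bromine itself on C6, the one case joined there through an atom other than carbon. The cyano alkyne `C[C:4]#[C:6]C#N` has a carbon triple-bonded to nitrogen. The difluoromethyl alkyne `C[C:4]#[C:6]C(F)F` has a carbon bearing two fluorines and a hydrogen, and the ethyl alkyne `C[C:4]#[C:6]CC` has a methylene bearing a methyl. In the methoxymethyl, difluoromethyl and ethyl members, the atom on C6 carries only single bonds.

What should these groups do to the climb? The forecaster reasoned that C1 would be the electrophilic site and that the alkyne would be the nucleophile. It reasoned that C4 would attack C1 and that C6 would be left with positive character at the transition state. The barrier should then follow how well the group on C6 would tolerate that charge and how strongly it would pull electron density out of the alkyne. An ethyl group should help C6 as a mild donor, and it should give the lowest barrier. The forecaster thought that the oxygen of the methoxymethyl group would pull electron density inductively and would put that member slightly above ethyl. Bromine should withdraw by induction yet should also donate its lone pairs, and it should land in the middle. The difluoromethyl group should be a strong acceptor with nothing to offset it, and it should raise the barrier clearly. The cyano group should withdraw both inductively and by conjugation, and it should give the highest barrier of the five.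

How high is the climb for each member? Unless something else is named, an energy here is an electronic energy at ωB97M-V/def2-TZVP on geometries from B3LYP-D3(BJ)/def2-SVP in the gas phase, and a barrier is counted from the complex of the two partners. The blind forecast that the barriers would rise in the order the ethyl member, the methoxymethyl member, the bromo member, the difluoromethyl member and the cyano member holds as far as the calculation tells them apart: in rising order of the barrier in electronic energy above the complex of the two partners at ωB97M-V/def2-TZVP//B3LYP-D3(BJ)/def2-SVP in the gas phase: the ethyl member, 27.4 kcal/mol, and the methoxymethyl member, 28.1 kcal/mol, about the same; the bromo member, 31.3 kcal/mol; the difluoromethyl member, 33.8 kcal/mol; the cyano member, 35.3 kcal/mol. Those five values span a range of 7.9 kcal/mol between the lowest and the highest value of the barrier in electronic energy above the complex of the two partners at ωB97M-V/def2-TZVP//B3LYP-D3(BJ)/def2-SVP in the gas phase in the series. Beside it stands a range of 7.1 kcal/mol between the lowest and the highest value of the barrier in electronic energy above the complex of the two partners at B3LYP-D3(BJ)/def2-SVP in the gas phase in the series.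

Now the reaction energies. The ring closure comes with a reaction energy for the methoxymethyl member of -41.3 kcal/mol in electronic energy between the minima at the two ends of the path at ωB97M-V/def2-TZVP//B3LYP-D3(BJ)/def2-SVP in the gas phase. Next stands a reaction energy for the bromo member of -49.0 kcal/mol in electronic energy between the minima at the two ends of the path at ωB97M-V/def2-TZVP//B3LYP-D3(BJ)/def2-SVP in the gas phase. Then comes a reaction energy for the cyano member of -38.9 kcal/mol in electronic energy between the minima at the two ends of the path at ωB97M-V/def2-TZVP//B3LYP-D3(BJ)/def2-SVP in the gas phase. Beside these stands a reaction energy for the difluoromethyl member of -41.9 kcal/mol in electronic energy between the minima at the two ends of the path at ωB97M-V/def2-TZVP//B3LYP-D3(BJ)/def2-SVP in the gas phase. There remains a reaction energy for the ethyl member of -40.5 kcal/mol in electronic energy between the minima at the two ends of the path at ωB97M-V/def2-TZVP//B3LYP-D3(BJ)/def2-SVP in the gas phase. Does the reaction energy go along with the barrier here?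

Among the five members, in five of the eight pairs that differ in both, the lower barrier in electronic energy above the complex of the two partners at ωB97M-V/def2-TZVP//B3LYP-D3(BJ)/def2-SVP in the gas phase goes with the lower reaction energy between the minima at the two ends of the path, in the other three with the higher: the two do not go one way together; in one further pair the barrier differs though the reaction energy does not.

The bond orders are of Wiberg's kind, in the IAO basis, at B3LYP-D3(BJ)/def2-SVP. How evenly do the two new bonds change? The calculation gives a synchronicity of 0.46 at the transition state of the methoxymethyl member, a synchronicity of 0.44 at the transition state of the bromo member and a synchronicity of 0.44 at the transition state of the cyano member. The other two come with a synchronicity of 0.50 at the transition state of the difluoromethyl member and a synchronicity of 0.47 at the transition state of the ethyl member.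

How far has each new bond come, member by member? Two shares are in question at each saddle point, that of C1-C4 and that of C7-C6. Take the methoxymethyl alkyne: C1-C4 stands at 63% of its change in bond order at the transition state of the methoxymethyl member, and C7-C6 stands at 19% of its change in bond order. The transition state of the methoxymethyl member is central. With bromine on C6, C1-C4 stands at 56% of its change in bond order at the transition state of the bromo member, and C7-C6 stands at 16% of its change in bond order. Where the cyano group stands on C6, C1-C4 stands at 50% of its change in bond order at the transition state of the cyano member, and C7-C6 stands at 14% of its change in bond order. The transition state of the cyano member is early. With two fluorines on the carbon next to C6, C1-C4 stands at 56% of its change in bond order at the transition state of the difluoromethyl member, and C7-C6 stands at 19% of its change in bond order. For the ethyl group, C1-C4 stands at 61% of its change in bond order at the transition state of the ethyl member, and C7-C6 stands at 19% of its change in bond order.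

Does the share of its change that C1-C4 has made go along with the barrier?

Among the five members, in every pair that differs in both, the lower barrier in electronic energy above the complex of the two partners at ωB97M-V/def2-TZVP//B3LYP-D3(BJ)/def2-SVP in the gas phase goes with the larger share of its change in bond order that C1-C4 has made at the transition state; in three further pairs the barrier differs though that share does not.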